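The forecaster in this case could see the drawn structures, the bonds that change, the level, the medium and the question; it could see no number of the calculation, neither an energy nor a distance. The reaction as drawn is `O=C1CC[N+:5](=[CH2:2])[N-:1]1.C/[CH:8]=[CH:3]\CC#N>>C[C@H:8]1[N:1]2C(=O)CC[N:5]2[CH2:2][C@H:3]1CC#N`. As drawn, from left to right, this step is a 1,3-dipolar cycloaddition of an azomethine imine to an alkene. Partner A is `[CH2:2]=[N+:5]1CCC(=O)[N-:1]1`, which bears N1, C2 and N5, and partner B is `C/[CH:8]=[CH:3]\CC#N`, which bears C3 and C8.

What the drawing offers can be read off directly. Partner A is built on a five-membered ring that holds a carbonyl group. In it N5 bears the formal positive charge and a double bond to the methylene carbon C2, while N1 bears the formal negative charge and stands next to the carbonyl carbon. Partner B has a double bond between C3 and C8, with a methyl group on C8 and a cyanomethyl group on C3. Its cyano group stands one carbon away from the double bond. The two bonds that form are C2-C3 and N1-C8. In the same step C2-N5 drops to a single bond and C3-C8 drops to a single bond. In the product C8 bears N1 and the methyl group, C3 bears C2 and the cyanomethyl group, and the bond between N1 and N5 is shared by two rings.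

The forecaster reasoned that the alkene would count as essentially unactivated, with no strong group attached directly to its double bond. It thought the cyano group would offer only a weak inductive pull. It judged that a mediocre orbital match should raise the barrier, and that a dipole held in a ring should lose little in reaching the transition state. The forecaster inferred a value for the barrier above the complex of the two partners from these two points. The forecaster expected the two forming bonds to differ in length. It reasoned that C2 would be the more reactive end of the dipole, and that C3 should be marginally electron-poorer through the nearby cyano group. It concluded that C2-C3 should be the shorter of the two distances, and that the methyl group on C8 should delay N1-C8 a little. The forecaster concluded that the step should be clearly exothermic, and that the transition state should stand central between the two ends.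

Turning to the calculation, the path has a single stage, and the saddle point on it has a single imaginary frequency of 395i cm-1. Its structure places C2-C3 at 2.14 Å at the transition state, and the forecast of 2.18 Å for C2-C3 came out 0.04 Å too long, which counts as a hit. At the other end of the dipole the optimised structure has N1-C8 at 2.22 Å. The forecast of 2.36 Å for N1-C8 came out 0.14 Å too long, which counts as a hit. For comparison, the path ends with C2-C3 at 1.55 Å at the product end of the path and N1-C8 at 1.44 Å. C2-C3 makes up 67% of the stretching of the two forming bonds in the imaginary mode, and N1-C8 makes up 33% of the stretching of the two forming bonds in the imaginary mode.

How far have the bonds come at the saddle point? For this question, charges are IAO charges and bond orders are Wiberg bond orders in the IAO basis, at B3LYP-D3(BJ)/def2-SVP. The two bonds drawn double in the partners stand at a bond order of 1.35 for C2-N5 at the transition state and a bond order of 1.44 for C3-C8. Among the forming bonds, the bond order of N1-C8 at the transition state, 0.33, is smaller than that of C2-C3, 0.43. C2-C3 has covered 43% of the way to its product bond order at the transition state, and N1-C8 has covered 33% of the way to its product bond order. On average the two forming bonds stand at 38% of their change in bond order, with a synchronicity of 0.87 at the transition state. The blind forecast that the transition state would be central does not hold: this is an early transition state.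

Charge is the next matter. Across the two partners the calculation shows a net charge of -0.02 e on partner A at the transition state and a net charge of 0.02 e on partner B at the transition state. Atom by atom, the path starts from N1 with a charge of -0.35 e at the reactant end of the path and reaches N1 with a charge of -0.29 e at the transition state. The carbon terminus goes from C2 with a charge of -0.22 e at the reactant end of the path to C2 with a charge of -0.17 e at the transition state.

The remaining question is the height of the climb, and here the level is ωB97M-V/def2-TZVP//B3LYP-D3(BJ)/def2-SVP in the gas phase, the energies are given in electronic energy and a barrier is counted from the complex of the two partners, unless something else is named. This step's numbers are for its endo transition state, which lies above the exo one. The frontier orbitals of the partners come next. Partner A has the HOMO of partner A at -6.2 eV at B3LYP-D3(BJ)/def2-SVP and the LUMO of partner A at -1.7 eV at B3LYP-D3(BJ)/def2-SVP. Partner B has the HOMO of partner B at -7.4 eV at B3LYP-D3(BJ)/def2-SVP and the LUMO of partner B at -0.2 eV at B3LYP-D3(BJ)/def2-SVP. The gap from the HOMO of partner A to the LUMO of partner B at B3LYP-D3(BJ)/def2-SVP, 6.0 eV, is larger than the gap from the HOMO of partner B to the LUMO of partner A at B3LYP-D3(BJ)/def2-SVP, 5.7 eV. A continuum medium also enters the energies. Going from the gas phase to the SMD (solvation model based on density) continuum model of toluene at B3LYP-D3(BJ)/def2-SVP, in electronic energy, raises the barrier, counted from the separated molecules, by 3.6 kcal/mol. Going from the gas phase to the SMD (solvation model based on density) continuum model of acetonitrile at B3LYP-D3(BJ)/def2-SVP, in electronic energy, raises the barrier, counted from the separated molecules, by 6.7 kcal/mol. For the barrier itself, on the geometries optimised at B3LYP-D3(BJ)/def2-SVP, the saddle point's and those of the minima on both sides, the barrier in electronic energy above the complex of the two partners in the gas phase comes to 17.7 kcal/mol at B3LYP-D3(BJ)/def2-SVP, 21.0 kcal/mol at B3LYP-D3(BJ)/def2-TZVP, 20.6 kcal/mol at M06-2X/6-311+G(d,p), 18.4 kcal/mol at PBE0-D3(BJ)/def2-TZVP and 21.9 kcal/mol at ωB97M-V/def2-TZVP. The blind forecast of 21.0 kcal/mol for the barrier in electronic energy above the complex of the two partners at ωB97M-V/def2-TZVP//B3LYP-D3(BJ)/def2-SVP in the gas phase came out 0.9 kcal/mol too low, which counts as a hit.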